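On seeing the two structures, the forecaster thought of an unusually demanding event. A sceptic asks what is drawn before weighing that thought, and what is drawn is `[H]/N=[CH:5]\C.[H]/[N:3]=[C:9](\N)[NH:6][OH:1]>>[H]/N=[C:5](\C)[C:9](N)([NH2:3])[NH2+:6][O-:1]`. Partner A is `[H]/[N:3]=[C:9](\N)[NH:6][OH:1]`, which bears O1, N3, H1, N6 and C9, and partner B is `[H]/N=[CH:5]\C`, which bears H5 and C5. Reading the labels from left to right, C5-H5 breaks and H5-N6 forms, O1-H1 breaks and N3-H1 forms, C5-C9 forms as a new bond, and C9-N3 drops to a single bond. On the right of the arrow N6 carries a positive formal charge and O1 a negative one.

The forecaster reasoned that the trigonal carbon giving up its hydrogen would be a poor donor. It argued that this cleavage at an imine carbon should be intrinsically costly, and that the motions could not all be well aligned at once. From these two costs the forecaster inferred a figure for the barrier. The forecaster judged that a charged nitrogen beside a bare negative oxygen would find no stabilisation, and that the transition state should resemble the product. The forecaster concluded that the transition state would be late. With that picture, C5-H5 should be considerably stretched and H5-N6 should already be short, and the forecaster assigned a length to each.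

The first thing to establish is the height of the climb, and that needs a stated convention. Barriers are counted from the separated molecules; unless something else is named they are given in electronic energy, in the gas phase, at B3LYP-D3(BJ)/def2-SVP. The calculation arrives at a 56.4 kcal/mol barrier in electronic energy above the separated molecules at B3LYP-D3(BJ)/def2-SVP in the gas phase. The blind forecast of 55.0 kcal/mol for the barrier in electronic energy above the separated molecules at B3LYP-D3(BJ)/def2-SVP in the gas phase was 1.4 kcal/mol too low, which counts as a hit.

Who pays for that climb? The electronic distortion energy of partner B at B3LYP-D3(BJ)/def2-SVP in the gas phase, 86.1 kcal/mol, is larger than that of partner A, 22.4 kcal/mol. Set against this cost is an electronic interaction energy of -52.2 kcal/mol between the two distorted partners at the transition state at B3LYP-D3(BJ)/def2-SVP in the gas phase.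

Is this one event or several? The optimised structure has a single imaginary frequency of 464i cm-1, and the path has a single stage. Which motion does that frequency belong to? Of the stretching of the several forming and breaking bonds in the imaginary mode, C5-H5 makes up 77%. Of the stretching of the several forming and breaking bonds in the imaginary mode, C5-C9 makes up 18%.

The moving hydrogen H5 comes next, one side at a time. Its carbon side runs from C5-H5 measuring 1.10 Å at the reactant end of the path to C5-H5 measuring 2.02 Å at the transition state. The forecast of 1.40 Å for C5-H5 was 0.62 Å too short. Its nitrogen side shows H5-N6 measuring 1.05 Å, beside H5-N6 measuring 1.04 Å at the product end of the path. The blind forecast of 1.30 Å for H5-N6 at the transition state was 0.25 Å too long.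

What about the second hydrogen and the new carbon skeleton? For H1 the departing side runs from O1-H1 measuring 0.99 Å at the reactant end of the path to O1-H1 measuring 1.02 Å at the transition state. Its receiving side stands at N3-H1 measuring 1.66 Å, beside N3-H1 measuring 1.03 Å at the product end of the path. The new link between the two carbons shows C5-C9 measuring 2.41 Å at the transition state, beside C5-C9 measuring 1.54 Å at the product end of the path.

Lengths of different bonds are hard to compare, so a common scale is needed. Charges are IAO charges and bond orders are Wiberg bond orders in the IAO basis.

Does charge travel between the partners? Partner A has given up 0.16 e of charge at the transition state, and partner B has taken up 0.16 e of charge at the transition state. The orbitals give the direction of that flow a context: the gap from the HOMO of partner A to the LUMO of partner B, 6.0 eV, is smaller than the gap from the HOMO of partner B to the LUMO of partner A, 7.9 eV. The atoms to ask about are the two ends of the moving hydrogen. The calculation sets 0.07 e on C5 at the reactant end of the path beside -0.17 e on C5 at the transition state. In the same way it sets -0.20 e on N6 at the reactant end of the path beside -0.04 e on N6 at the transition state.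

How far has each bond come? C5-H5 has made 89% of its change in bond order, and H5-N6 has made 87% of its change in bond order. Along the path C5-H5 and H5-N6 change together. C5-C9 has made 24% of its change in bond order at the transition state. The second hydrogen's bonds make a pair of their own: O1-H1 has made 11% of its change in bond order, and N3-H1 has made 10% of its change in bond order. Along the path N3-H1 and O1-H1 change together. The several forming and breaking bonds have made 44% of their change in bond order on average at the transition state, with a synchronicity of 0.51 at the transition state. The blind forecast that the transition state would be late does not hold: this is a central transition state. With the geometries unchanged, a better level, ωB97M-V/def2-TZVP, gives this step a barrier of 64.0 kcal/mol.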